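I start with what is drawn. `COC[C:8](COC)=[S+:3][O-:7]` has two methoxymethyl groups on C8. `N#CCC(CC#N)=[S+][O-]` has two cyanomethyl groups on that same atom. The partner in both is `[CH:5]#[C:2]C(F)(F)F`, with the trifluoromethyl group on C2 and a hydrogen on C5. I write the step out once: `COC[C:8](COC)=[S+:3][O-:7].FC(F)(F)[C:2]#[CH:5]>>COC[C:8]1(COC)[S:3][O:7][CH:5]=[C:2]1C(F)(F)F`. Two bonds form, C8-C2 and O7-C5, and a five-membered ring closes through S3. The change sits right on a reacting atom: C8 gains a bond, and each varied group reaches it through a methylene carbon. The ether oxygen or the cyano group stands one atom beyond that methylene.

The forecaster pictured C8, S3 and O7 as a three-atom dipole. It reasoned that the trifluoromethyl group would make the alkyne electron-poor. It reasoned that the filled orbital of the dipole should donate into the empty orbital of the alkyne. It judged that a cyano group would pull harder through the methylene than an ether oxygen would. The forecaster concluded that the methoxymethyl member should keep more electron density on the dipole. It expected that member to have the lower barrier, and it guessed a size for the gap.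

Now the energies: the level is ωB97M-V/def2-TZVP//B3LYP-D3(BJ)/def2-SVP in the gas phase and the energies are given in electronic energy, unless something else is named; a barrier is counted from the separated molecules. The blind forecast that the methoxymethyl member would have the lower barrier holds: the barrier in electronic energy above the separated molecules at ωB97M-V/def2-TZVP//B3LYP-D3(BJ)/def2-SVP in the gas phase for the methoxymethyl member, 16.0 kcal/mol, is lower than that for the cyanomethyl member, 19.2 kcal/mol. On the size of the gap, the blind forecast of 1.5 kcal/mol for the gap by which the methoxymethyl member would lie below the other, both barriers taken in electronic energy above the separated molecules at ωB97M-V/def2-TZVP//B3LYP-D3(BJ)/def2-SVP in the gas phase, came out 1.7 kcal/mol too small, which counts as a hit. Across the pair, the barrier in electronic energy above the separated molecules at ωB97M-V/def2-TZVP//B3LYP-D3(BJ)/def2-SVP in the gas phase of the methoxymethyl member lies 3.2 kcal/mol below that of the cyanomethyl member.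

I go to the saddle points now. The bond orders are of Wiberg's kind, in the IAO basis and the charges are IAO charges, at B3LYP-D3(BJ)/def2-SVP. The transition state is early in both members. The group sits on C8. The next bond to ask about is C8-C2. C8-C2 at the transition state of the methoxymethyl member, 2.40 Å, is longer than that bond at the transition state of the cyanomethyl member, 2.35 Å. I take the oxygen end of the ring now. O7-C5 at the transition state of the methoxymethyl member, 2.01 Å, is shorter than that bond at the transition state of the cyanomethyl member, 2.05 Å. How evenly do the two new bonds come on? O7-C5 and C8-C2 are about equally far along at the transition state of the methoxymethyl member, and O7-C5 and C8-C2 are about equally far along at the transition state of the cyanomethyl member.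

What charge sits on C8 itself? The charge on C8 at the transition state of the methoxymethyl member, -0.14 e, is more negative than that at the transition state of the cyanomethyl member, -0.11 e. Its new partner C2 carries -0.19 e on C2 at the transition state of the methoxymethyl member, and the other member has -0.17 e on C2 at the transition state of the cyanomethyl member. I check the remaining two bond-forming atoms. The two members are about the same in the charge on O7 and the charge on C5, all at the transition state.

Where does the step end? The rings are `COCC1(COC)SOC=C1C(F)(F)F` and `N#CCC1(CC#N)SOC=C1C(F)(F)F`. The reaction energy in electronic energy between the separate, relaxed molecules of the two sides at ωB97M-V/def2-TZVP//B3LYP-D3(BJ)/def2-SVP in the gas phase for the methoxymethyl member, -61.3 kcal/mol, is lower than that for the cyanomethyl member, -59.6 kcal/mol. I look once more at the barriers, now with the functional and basis of the geometry: the barrier in electronic energy above the separated molecules at B3LYP-D3(BJ)/def2-SVP in the gas phase for the cyanomethyl member, 7.9 kcal/mol, is higher than that for the methoxymethyl member, 4.1 kcal/mol.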